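`CCC[C@@H]1C[C@:9]2(C)[N:5]=[CH:3][C@H:7]1[N:4]=[N:6]2`

A methyl group sits on C9 and a hydrogen on C7 in the reaction `CCC[C@@H]1C[C@:9]2(C)[N:5]=[CH:3][C@H:7]1[N:4]=[N:6]2>>CCC[C@@H]1C[C:9](C)=[N:5][CH:3]=[CH:7]1.[N:4]#[N:6]`; C9 and C7 are the two bridgeheads of the reactant, and the carbon next to C7 bears a propyl group. The step drawn here, read from left to right, is a retro-Diels-Alder loss of dinitrogen from the bicyclic adduct of an azine and an alkene. The reactant `CCC[C@@H]1C[C@:9]2(C)[N:5]=[CH:3][C@H:7]1[N:4]=[N:6]2` joins its bridgeheads by three bridges of two atoms each. In the first bridge, N6 is bonded to C9, N4 is bonded to C7, and a double bond links the two nitrogens. In the second, N5 is bonded to C9, C3 is bonded to C7, and a double bond links N5 and C3, with a hydrogen on C3. The third is a carbon bridge of single bonds: a methylene group on the side of C9 and the propyl-bearing carbon on the side of C7. Any two bridges and the two bridgeheads make a six-membered ring, so the skeleton holds three such rings. No atom carries a formal charge. Two bonds break, C9-N6 and N4-C7, and N6 and N4 end as the separate molecule `[N:4]#[N:6]`, in which N6-N4 rises to a triple bond. The other product, `CCC[C@H]1[CH:7]=[CH:3][N:5]=[C:9](C)C1`, is a single six-membered ring with N5 as its one nitrogen. In this ring, C9-N5 rises to a double bond, C7-C3 rises to a double bond, and C3-N5 drops to a single bond. C9 now bears the methyl group, the methylene group and N5, while C7 bears its hydrogen, C3 and the propyl-bearing carbon. Of the three stereocentres of the reactant, the propyl-bearing carbon is the one that remains. Counted from the reactant at its lowest located minimum; in this class one molecule passes through the saddle point; all at B3LYP-D3(BJ)/def2-SVP, geometries and harmonic frequencies too, as an ideal gas at 298.15 K and 1 atm. The Gibbs free energy of activation is the electronic barrier plus the changes in zero-point energy and thermal enthalpy, plus the entropy term, which is minus the temperature times the change in entropy. A correction of -2.2 kcal/mol leads from 7.3 kcal/mol in electronic energy to 5.1 kcal/mol in free energy. The entropy term alone comes to -0.6 kcal/mol: a single molecule keeps its translation and nearly all its rotation on the way to the saddle point. 214 reactions counted for the class: a median correction of -2.2 kcal/mol, four in five between -2.4 kcal/mol and -1.9 kcal/mol; here it lies inside that range. A margin of 0.3 kcal/mol around the electronic barrier less 2.2 kcal/mol took in at least four in five of these reactions: keep it for a further reaction. Here: 5.1 kcal/mol with the median correction, 5.1 kcal/mol by the calculation: 0.0 kcal/mol apart, inside the margin.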